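`CCOC(=O)[C@@:3]1(C)[CH:6]=[CH:9][CH2:4]1`

On the ring carbon C3 of the reactant sit a methyl group and an ethyl ester group, the ester joined through its carbonyl carbon; the ring neighbours of C3 are C4, a methylene carbon, and C6, which bears one hydrogen: `CCOC(=O)[C@@:3]1(C)[CH:6]=[CH:9][CH2:4]1>>CCOC(=O)/[C:3](C)=[CH:6]\[CH:9]=[CH2:4]`.

The step drawn here, read from left to right, is an electrocyclic ring opening of a cyclobutene.

The four-membered ring of the reactant runs from C3 to C6, on to C9, on to C4 and back to C3. Its one double bond joins C6 and C9, and each of these two carbons carries a single hydrogen. C3 is bonded to four different groups, the methyl group, the ester group, C4 and C6, and it is the one stereocentre of the molecule. Apart from hydrogen, no substituent stands on C4, C6 or C9. C3-C4 breaks, and the ring opens between the quaternary carbon and the methylene carbon. C3-C6 rises to a double bond, C9-C4 rises to a double bond, and C6-C9 drops to a single bond. No atom is gained or lost, and the product is an isomer of the reactant with the same eight carbon atoms. In this open-chain diene, C6-C9 joins the two new double bonds. C3 now bears the methyl group and the ester group at one end of the diene and has ceased to be a stereocentre, while C4 is the terminal methylene carbon at the other end. The drawn double-bond geometry places the ester group and C9 on the same side of C3-C6.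

Barriers from the reactant at its lowest located minimum, in electronic energy, in the gas phase, on geometries optimised at B3LYP-D3(BJ)/def2-SVP. At M06-2X/def2-TZVP this step's barrier is 33.7 kcal/mol, at ωB97M-V/def2-TZVP 34.3 kcal/mol: a move by +0.6 kcal/mol. In its class, 208 steps computed alike, the same change comes to +0.3 kcal/mol in the median and to between 0.0 kcal/mol and +0.9 kcal/mol in eight of ten: this step lies inside that span. Between M06-2X/def2-TZVP and ωB97M-V/def2-TZVP the class's median move is small, +0.3 kcal/mol: on a next step of this class computed alike it is the allowance that counts: 0.6 kcal/mol around the barrier at M06-2X/def2-TZVP with the median added, as in eight of ten or more of these steps. For this step the sum is 34.0 kcal/mol and the barrier at ωB97M-V/def2-TZVP 34.3 kcal/mol: 0.3 kcal/mol apart, within the allowance.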